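Notes on one azide, one alkene, two orientations. Start with what sits where. The azide `N#CC[N:5]=[N+:3]=[N-:6]` carries a cyanomethyl group on N5, N3 is the middle nitrogen, and N6 at the far end has no substituent. The cyano group hangs on the carbon next to N5. In the alkene `CO[C:4](C)=[CH2:9]`, C4 holds a methoxy group and a methyl group, and C9 is a bare methylene end. Each way of joining these two molecules closes a ring of five atoms, three nitrogens and two carbons.

That gives a fork, and both branches use the same atoms. On the substituted carbon at terminal nitrogen path, `N#CC[N:5]=[N+:3]=[N-:6].CO[C:4](C)=[CH2:9]>>CO[C@:4]1(C)[N:6]=[N:3][N:5](CC#N)[CH2:9]1`, N5-C9 and N6-C4 form, giving `CO[C@@]1(C)CN(CC#N)N=N1`. On the substituted carbon at substituted nitrogen path, `N#CC[N:5]=[N+:3]=[N-:6].CO[C:4](C)=[CH2:9]>>CO[C@:4]1(C)[N:5](CC#N)[N:3]=[N:6][CH2:9]1`, N5-C4 and N6-C9 form, giving `CO[C@@:4]1(C)[CH2:9][N:6]=[N:3][N:5]1CC#N`. In both, C4-C9 and N5-N3 drop to a single bond.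

The forecaster reasoned that the methoxy group would push electron density onto C9. It reasoned that C9 would be the nucleophilic end of the alkene and C4 the electrophilic end. The forecaster argued that N5 would be the nucleophilic end of the azide and N6 the electrophilic end. The forecaster judged that pairing C9 with N6 and C4 with N5 would give the best charge-transfer match. It thought that the reverse pairing would cost energy. The forecaster thought that the cyano group would sharpen this preference. The forecaster expected that the substituted carbon at substituted nitrogen path would have the lower barrier, and it guessed a figure for the gap.

Unless something else is named, an energy here is an electronic energy at ωB97M-V/def2-TZVP on geometries from B3LYP-D3(BJ)/def2-SVP in the gas phase, and a barrier is counted from the separated molecules. Concerning the ranking, the blind forecast that the substituted carbon at substituted nitrogen path would have the lower barrier holds: the barrier in electronic energy above the separated molecules at ωB97M-V/def2-TZVP//B3LYP-D3(BJ)/def2-SVP in the gas phase on the substituted carbon at terminal nitrogen path, 25.4 kcal/mol, is higher than that on the substituted carbon at substituted nitrogen path, 18.1 kcal/mol. The blind forecast of 5.0 kcal/mol for the gap by which the substituted carbon at substituted nitrogen path would lie below the other, both barriers taken in electronic energy above the separated molecules at ωB97M-V/def2-TZVP//B3LYP-D3(BJ)/def2-SVP in the gas phase, came out 2.3 kcal/mol too small.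

Between the two transition states, the barrier in electronic energy above the separated molecules at ωB97M-V/def2-TZVP//B3LYP-D3(BJ)/def2-SVP in the gas phase of the substituted carbon at substituted nitrogen path lies 7.3 kcal/mol below that of the substituted carbon at terminal nitrogen path; the substituted carbon at substituted nitrogen path is favoured over the substituted carbon at terminal nitrogen path, of the paths computed. For a second look at the energies, the barrier in electronic energy above the separated molecules at B3LYP-D3(BJ)/def2-SVP in the gas phase on the substituted carbon at substituted nitrogen path, 10.7 kcal/mol, is lower than that on the substituted carbon at terminal nitrogen path, 18.5 kcal/mol. For the products of the two steps, the reaction energy in electronic energy between the separate, relaxed molecules of the two sides at ωB97M-V/def2-TZVP//B3LYP-D3(BJ)/def2-SVP in the gas phase on the substituted carbon at terminal nitrogen path, -31.3 kcal/mol, is higher than that on the substituted carbon at substituted nitrogen path, -32.9 kcal/mol.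

Now to the transition states themselves, where the reacting atoms form a ring of five atoms in each case. By bond order is meant the Wiberg bond order in the IAO basis, by charge the IAO charge, at B3LYP-D3(BJ)/def2-SVP. The transition state is early in both paths. On the progress of the forming bonds, the mean share of their change in bond order that the two forming bonds have made at the transition state of the substituted carbon at terminal nitrogen path, 33%, and that at the transition state of the substituted carbon at substituted nitrogen path, 32%, are about the same.

The two new bonds need a look one at a time. Taking the terminal nitrogen path, at the transition state of the substituted carbon at terminal nitrogen path, N5-C9 and N6-C4 are about equally far along. For the other member, N6-C9 is further along than N5-C4 at the transition state of the substituted carbon at substituted nitrogen path. Expressed as a single number, the synchronicity at the transition state of the substituted carbon at terminal nitrogen path, 0.96, is larger than that at the transition state of the substituted carbon at substituted nitrogen path, 0.67.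

Charges next, beginning at the unsubstituted end of the azide: the charge on N6 at the transition state of the substituted carbon at terminal nitrogen path, -0.19 e, is more negative than that at the transition state of the substituted carbon at substituted nitrogen path, -0.16 e. On the alkene carbons the calculation shows C4 with a charge of 0.21 e at the transition state of the substituted carbon at terminal nitrogen path and C9 with a charge of -0.29 e. The same two atoms on the other member show C4 with a charge of 0.28 e at the transition state of the substituted carbon at substituted nitrogen path and C9 with a charge of -0.35 e. Then N5, the nitrogen that carries the cyanomethyl group: the charge on N5 at the transition state of the substituted carbon at terminal nitrogen path, -0.21 e, is more positive than that at the transition state of the substituted carbon at substituted nitrogen path, -0.29 e.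

Does the charge on N5 at the transition state go along with the barrier here?

In this pair the lower barrier in electronic energy above the separated molecules at ωB97M-V/def2-TZVP//B3LYP-D3(BJ)/def2-SVP in the gas phase goes with the more negative charge on N5 at the transition state.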